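A: Here is the step: `CO[C:6]1=[N:8][C@@H:9](C(=O)N(C)C)[CH2:3]1>>CO[C:6](/[N:8]=[CH:9]/C(=O)N(C)C)=[CH2:3]`. The methoxy group sits on C6, and the dimethylamide group sits on C9. C3 is a methylene carrying neither group, bonded to both C6 and C9.

B: What does the ring on the left hold?

A: Four atoms, three carbons and one nitrogen, with one double bond in it, between carbon and nitrogen.

B: And what has to change to reach the open chain on the right?

A: C3-C9 breaks. C3-C6 rises to a double bond, N8-C9 rises to a double bond, and C6-N8 drops to a single bond.

B: Name it.

A: As drawn, from left to right, this step is a four-electron ring opening of a 1-azetine.

B: Then the open questions. How high is the saddle point between these two structures? Does "the barrier" stay a single number once we change the kind of energy? And where does the open chain end up?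

A: Start with the convention. Unless something else is named, an energy here is an electronic energy at ωB97M-V/def2-TZVP on geometries from B3LYP-D3(BJ)/def2-SVP in the gas phase, and a barrier is counted from the reactant at its lowest located minimum. On that footing the calculation finds a barrier in electronic energy above the reactant at its lowest located minimum at ωB97M-V/def2-TZVP//B3LYP-D3(BJ)/def2-SVP in the gas phase that comes to 42.8 kcal/mol.

B: That is the bare electronic number. What stands once zero-point energy is added?

A: The step then shows a barrier in electronic energy with zero-point energy above the reactant at its lowest located minimum at ωB97M-V/def2-TZVP//B3LYP-D3(BJ)/def2-SVP in the gas phase that comes to 40.9 kcal/mol.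

B: Enthalpy next?

A: For enthalpy there is a barrier in enthalpy above the reactant at its lowest located minimum at ωB97M-V/def2-TZVP//B3LYP-D3(BJ)/def2-SVP in the gas phase that comes to 41.0 kcal/mol.

B: And free energy, with all vibrations harmonic?

A: Here the step has a barrier in free energy (harmonic, 1 atm) above the reactant at its lowest located minimum at ωB97M-V/def2-TZVP//B3LYP-D3(BJ)/def2-SVP in the gas phase that comes to 40.0 kcal/mol.

B: What is the treatment of low modes after Grimme?

A: Each vibration's entropy is placed between that of a harmonic oscillator and that of a free rotor, the closer to the rotor the softer the vibration, while zero-point energy and enthalpy stay harmonic.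

B: And with it?

A: That treatment brings a barrier in free energy (low modes after Grimme, 1 atm) above the reactant at its lowest located minimum at ωB97M-V/def2-TZVP//B3LYP-D3(BJ)/def2-SVP in the gas phase that comes to 40.5 kcal/mol.

B: The last kind is the standard state. What stands on a molar reference?

A: In the harmonic treatment the calculation gives a barrier in free energy (harmonic, 1 M) above the reactant at its lowest located minimum at ωB97M-V/def2-TZVP//B3LYP-D3(BJ)/def2-SVP in the gas phase that comes to 40.0 kcal/mol. With low modes after Grimme, the same reference carries a barrier in free energy (low modes after Grimme, 1 M) above the reactant at its lowest located minimum at ωB97M-V/def2-TZVP//B3LYP-D3(BJ)/def2-SVP in the gas phase that comes to 40.5 kcal/mol.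

B: Where does the step lead?

A: The ring opening has an 11.7 kcal/mol reaction energy in electronic energy between the minima at the two ends of the path at ωB97M-V/def2-TZVP//B3LYP-D3(BJ)/def2-SVP in the gas phase. It also carries a 6.4 kcal/mol reaction energy in electronic energy between the minima at the two ends of the path at B3LYP-D3(BJ)/def2-SVP in the gas phase.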